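What can be read off the drawing before any energy is known? In the reactant `CN(C)[C:8](=[CH2:3])[O:7][CH2:4]/[CH:9]=[CH:2]/OC(F)(F)F`, C8 carries a dimethylamino group, the methylene end C3 and the ether oxygen O7. O7 is tied to the methylene C4, C4 to C9, and C9 to C2, which bears a trifluoromethoxy group. The product `CN(C)[C:8]([CH2:3][C@H:2](OC(F)(F)F)[CH:9]=[CH2:4])=[O:7]` has C3-C2 as a new bond, while O7-C4 breaks. C8-O7 rises to a double bond and so does C4-C9. C3-C8 drops to a single bond, and C9-C2 drops to a single bond. The reacting atoms form a ring of six atoms at the transition state, in the boat shape.

How high would one put the climb from the structures alone? The forecaster reasoned that the dimethylamino group pushes electron density toward C3 and that the amide being formed should ease the passage. It thought that the trifluoromethoxy group withdraws inductively, so C2 should accept the new bond less willingly. The forecaster expected the boat to cost extra energy over a chair. For the reaction energy, the forecaster argued that an amide carbonyl and a carbon-carbon single bond would replace weaker bonding, and it judged the move of the trifluoromethoxy group from a vinylic to an allylic carbon to be roughly neutral.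

A number means nothing until its convention is fixed: the level is ωB97M-V/def2-TZVP//B3LYP-D3(BJ)/def2-SVP in the gas phase and the energies are given in electronic energy, unless something else is named; a barrier is counted from the reactant at its lowest located minimum. Under that convention the saddle point stands as a 28.7 kcal/mol barrier in electronic energy above the reactant at its lowest located minimum at ωB97M-V/def2-TZVP//B3LYP-D3(BJ)/def2-SVP in the gas phase. The blind forecast of 31.0 kcal/mol for the barrier in electronic energy above the reactant at its lowest located minimum at ωB97M-V/def2-TZVP//B3LYP-D3(BJ)/def2-SVP in the gas phase came out 2.3 kcal/mol too high. Across the whole step the calculation finds a -33.9 kcal/mol reaction energy in electronic energy between the separate, relaxed molecules of the two sides at ωB97M-V/def2-TZVP//B3LYP-D3(BJ)/def2-SVP in the gas phase. On the energy released, the blind forecast of -22.0 kcal/mol for the reaction energy in electronic energy between the separate, relaxed molecules of the two sides at ωB97M-V/def2-TZVP//B3LYP-D3(BJ)/def2-SVP in the gas phase came out 11.9 kcal/mol too high.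

From where is the climb counted? A second starting point exists, and from it the same saddle point shows a 26.7 kcal/mol barrier in electronic energy above the minimum at the reactant end of the path at ωB97M-V/def2-TZVP//B3LYP-D3(BJ)/def2-SVP in the gas phase.

What does the choice of level do with the geometries left untouched? Side by side, with the saddle point and the minima on both sides kept as optimised at B3LYP-D3(BJ)/def2-SVP, the barrier in electronic energy above the reactant at its lowest located minimum in the gas phase comes to 21.3 kcal/mol at B3LYP-D3(BJ)/def2-SVP, 25.2 kcal/mol at B3LYP/6-31G(d), 19.8 kcal/mol at B3LYP-D3(BJ)/6-31G(d), 27.3 kcal/mol at M06-2X/6-31G(d) and 28.7 kcal/mol at ωB97M-V/def2-TZVP. Against the geometry's own level, in electronic energy in the gas phase, the change from B3LYP-D3(BJ)/def2-SVP to B3LYP/6-31G(d)//B3LYP-D3(BJ)/def2-SVP raises the barrier, counted from the reactant at its lowest located minimum, by 4.0 kcal/mol. With the dispersion-corrected variant, in electronic energy in the gas phase, the change from B3LYP-D3(BJ)/def2-SVP to B3LYP-D3(BJ)/6-31G(d)//B3LYP-D3(BJ)/def2-SVP lowers the barrier, counted from the reactant at its lowest located minimum, by 1.4 kcal/mol. For the third functional, in electronic energy in the gas phase, the change from B3LYP-D3(BJ)/def2-SVP to M06-2X/6-31G(d)//B3LYP-D3(BJ)/def2-SVP raises the barrier, counted from the reactant at its lowest located minimum, by 6.0 kcal/mol.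

And a surrounding medium? For the polar case, going from the gas phase to the SMD (solvation model based on density) continuum model of acetonitrile at B3LYP-D3(BJ)/def2-SVP, in electronic energy, moves the barrier, counted from the reactant at its lowest located minimum, by 0.3 kcal/mol, which counts as about the same. For the other medium, going from the gas phase to the SMD (solvation model based on density) continuum model of toluene at B3LYP-D3(BJ)/def2-SVP, in electronic energy, moves the barrier, counted from the reactant at its lowest located minimum, by 0.1 kcal/mol, which counts as about the same.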